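`C[C:2]#[N+:8][CH2-:1].CC(C)[C:3]#[C:4]C`

Two new bonds, C2-C3 and C1-C4, have to be made in `C[C:2]#[N+:8][CH2-:1].CC(C)[C:3]#[C:4]C>>CC(C)[C:3]1=[C:4](C)[CH2:1][N:8]=[C:2]1C`, and no bond is lost outright. The step drawn here, read from left to right, is a 1,3-dipolar cycloaddition of a nitrile ylide to an alkyne. In the nitrile ylide, C2 carries a methyl group and is joined by a triple bond to N8, which bears a formal positive charge. N8 is singly bonded to C1, a methylene end that bears a formal negative charge. The alkyne has a triple bond between C3 and C4; C3 carries an isopropyl group and C4 a methyl group. The drawing pairs the methyl-bearing C2 with the isopropyl-bearing C3, and the methylene end C1 with the methyl-bearing C4. The product is a neutral five-membered ring of four carbons and one nitrogen, in the ring order C2, C3, C4, C1, N8. In this ring, C3-C4 is a double bond in place of the triple bond of the alkyne. The carbon-nitrogen triple bond of the ylide appears as a carbon-nitrogen double bond, and C1 is a ring methylene group bearing two hydrogens.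
Electronic energies in the gas phase are used throughout; one set of geometries, optimised at B3LYP-D3(BJ)/def2-SVP, serves both levels; reaction energies are differences between the separate, relaxed molecules of the two sides. From B3LYP-D3(BJ)/def2-SVP to ωB97M-V/def2-TZVP this step's reaction energy goes from -89.5 kcal/mol to -93.2 kcal/mol; that is a shift of -3.7 kcal/mol. Over 296 counted steps of this class, shifts run from -4.5 kcal/mol to -2.2 kcal/mol in eight cases of ten, with a median of -2.9 kcal/mol; this step is among those counted and lies inside that span. As to a further step of the class, the reaction energy at ωB97M-V/def2-TZVP is estimated as the one at B3LYP-D3(BJ)/def2-SVP less 2.9 kcal/mol, with a margin of 1.6 kcal/mol, as far as that span reaches from the median; it is the shift's spread that the margin measures: how near either level comes to the true value is another matter. Applied to this step, the rule turns -89.5 kcal/mol into -92.4 kcal/mol (less 2.9 kcal/mol); at ωB97M-V/def2-TZVP the calculation gives -93.2 kcal/mol; the two values lie 0.8 kcal/mol apart, inside the margin.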